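Look at the reactant `[H]/N=[C:3]([C:5]#N)\[CH:4]=[CH:6]\N` beside the product `N#[C:5][CH:6](N)[CH:4]=[C:3]=N`, and begin where the forecaster began. The forecaster pictured a single carbon fragment, the cyano group, handed from one end of a three-carbon unit to the other. What changes on the drawing? C3-C5 breaks and C6-C5 forms. C3-C4 rises to a double bond, and C4-C6 drops to a single bond. The reacting atoms C3, C4, C6 and C5 make a ring of four at the transition state.

What did the forecaster make of that ring? It reasoned that the cyano carbon would bridge the two carbons at roughly equal distances. The forecaster thought that the migrating group would carry some negative charge, and that the backbone would carry the matching positive charge. In the forecaster's view the two nitrogen lone pairs should steady that positive charge, so the barrier was expected to come out below that of a plain hydrocarbon shift of the same kind. The forecaster argued that a strong carbon-carbon bond would be given up against a weakly bridged new one, so it expected the climb to stay costly all the same. On the product, the forecaster judged it somewhat less favourable than the reactant, and it concluded that the transition state should be central. The forming distance was expected to be slightly longer than the breaking one.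

Now to the calculation. You need to know what the words mean: by bond order is meant the Wiberg bond order in the IAO basis, by charge the IAO charge, at B3LYP-D3(BJ)/def2-SVP on the data set's geometries. How does the four-membered ring look at the saddle point? The calculation gives 2.37 Å for C6-C5 and 2.40 Å for C3-C5 at the transition state. Set side by side, C6-C5 at the transition state, 2.37 Å, and C3-C5, 2.40 Å, are about the same. The bond orders that go with these distances are a C6-C5 bond order of 0.23 at the transition state and a C3-C5 bond order of 0.20. On how far each has come: C6-C5 stands at 22% of its change in bond order, and C3-C5 stands at 81% of its change in bond order. Put as a comparison, C3-C5 is further along than C6-C5 at the transition state. For the pair as a whole, on average the two forming and breaking bonds stand at 52% of their change in bond order at the transition state. The backbone shows a C3-C4 bond order of 1.52 and a C4-C6 bond order of 1.20. Where does the charge sit? The calculation finds C5 with a charge of -0.29 e, C3 with a charge of 0.29 e and C6 with a charge of 0.13 e.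

How high is the climb? A word on conventions comes before any energy: barriers are counted from the reactant as the data set optimised it on its own; unless something else is named they are given in electronic energy, in the gas phase, at B3LYP-D3/TZVP. The saddle point and the energies, at B3LYP-D3/TZVP, come from the RGD1 data set, which assigned the saddle point to this reaction with a trained classifier and reports no path followed from it at a DFT level; ours, on the data set's geometries, are the bond orders and charges, at B3LYP-D3(BJ)/def2-SVP. With that said, the calculation gives a 61.0 kcal/mol barrier in electronic energy at B3LYP-D3/TZVP in the gas phase (above the reactant as the data set optimised it on its own). Between the two sides it gives a reaction energy of 17.9 kcal/mol in electronic energy at B3LYP-D3/TZVP in the gas phase (between the molecules of the two sides, each as the data set optimised it on its own). For the way back you have a reverse barrier in electronic energy at B3LYP-D3/TZVP in the gas phase (above the product as the data set optimised it on its own) that comes to 43.1 kcal/mol.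

That leaves the verdicts, item by item. On the position of the transition state: the blind forecast that the transition state would be central holds: this is a central transition state. On the forming bond: the blind forecast of 2.15 Å for C6-C5 at the transition state is 0.22 Å shorter than the calculated value. On the breaking bond: the forecast of 2.05 Å for C3-C5 is 0.35 Å shorter than the calculated value. On the barrier: the blind forecast of 32.0 kcal/mol for the barrier in electronic energy at B3LYP-D3/TZVP in the gas phase (above the reactant as the data set optimised it on its own) lies 29.0 kcal/mol under the calculated value.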